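The question is this: for the step `COC(=O)c1ccc(-[n:3]2[n:7][n:1][c:4](C(F)(F)F)[n:9]2)cc1>>COC(=O)c1ccc([N-:3][N+:9]#[C:4]C(F)(F)F)cc1.[N:7]#[N:1]`, which bonds change, what does the transition state look like, and how high is the barrier?

The forecaster pictured the ring splitting into two fragments, dinitrogen and a nitrile imine. The reactant holds a five-membered ring of four nitrogens and one carbon, with an aryl ring on one nitrogen and a trifluoromethyl group on the carbon. The aryl ring carries an ester group in the para position. Read with the labels, the ring runs N3, N7, N1, C4, N9 and back to N3, with the aryl ring on N3 and the trifluoromethyl group on C4. C4-N1 and N3-N7 are the two bonds that break. N7 and N1 leave as dinitrogen, drawn with a triple bond. N9 stays bonded to both N3 and C4, and the drawn product has a triple bond between N9 and C4, a formal positive charge on N9 and a formal negative charge on N3.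

The forecaster reasoned that both fragments would gain their full stabilization only when the ring was almost torn apart. It reasoned that the pull of forming dinitrogen would appear only late along the path. It concluded that the transition state should be late, with both breaking bonds stretched considerably. The forecaster reasoned that the trifluoromethyl group should draw electron density from the ring and weaken it slightly. That should ease the loss of nitrogen at the carbon end. It thought that a carbon-nitrogen bond would be intrinsically longer and weaker than a nitrogen-nitrogen bond, but it was mistaken about the strength: a carbon-nitrogen single bond is normally stronger than a nitrogen-nitrogen one. It expected C4-N1 to be the longer of the two breaking bonds at the transition state. For the barrier, the forecaster argued that the main price would be tearing the ring into dinitrogen and a high-energy nitrile imine. It reasoned that the aryl ring and its ester should delocalize the negative charge developing on N3, and that this should lower the barrier slightly.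

As drawn, from left to right, this step is a loss of dinitrogen from a 2,5-disubstituted tetrazole to a nitrile imine.

Now the calculation, beginning with the distances. Take the carbon-nitrogen bond. The reactant minimum has a C4-N1 distance of 1.35 Å at the reactant end of the path, and the saddle point has a C4-N1 distance of 1.77 Å at the transition state. The forecast of 2.15 Å for C4-N1 was 0.38 Å too long. The nitrogen-nitrogen bond comes next. The reactant minimum has an N3-N7 distance of 1.34 Å at the reactant end of the path, and the saddle point has an N3-N7 distance of 2.33 Å at the transition state. The forecast of 1.95 Å for N3-N7 was 0.38 Å too short.

Distances are one measure of the change and bonding is another. For this second measure, by bond order is meant the Wiberg bond order in the IAO basis, by charge the IAO charge, at B3LYP-D3(BJ)/def2-SVP. The bond order of N3-N7 at the transition state, 0.23, is smaller than that of C4-N1, 0.53. Alongside these stand a bond order of 1.81 for C4-N9 at the transition state and a bond order of 2.59 for N7-N1. C4-N1 has covered 61% of the way to its product bond order, and N3-N7 has covered 82% of the way to its product bond order. The two breaking bonds have made 71% of their change in bond order on average. The blind forecast that the transition state would be late holds: the saddle point is late.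

What remains of the geometry is the shape of the path and the motion at its saddle point. The path runs in two stages through a single transition state, with no minimum between them. Along the path C4-N1 lags behind N3-N7. The optimised structure has a single imaginary frequency of 427i cm-1. C4-N1 makes up 93% of the stretching of the two breaking bonds in the imaginary mode, and N3-N7 makes up 7% of the stretching of the two breaking bonds in the imaginary mode. In the departing pair, N7 carries a charge of -0.09 e on N7 at the reactant end of the path, then a charge of 0.00 e on N7 at the transition state. Its partner N1 carries a charge of -0.18 e on N1 at the reactant end of the path, then a charge of 0.00 e on N1 at the transition state.

The energy is the last part of the question. Barriers are counted from the minimum at the reactant end of the path; unless something else is named they are given in electronic energy with zero-point energy, in the gas phase, at ωB97M-V/def2-TZVP//B3LYP-D3(BJ)/def2-SVP. The overall step carries a reaction energy in electronic energy with zero-point energy between the minima at the two ends of the path at ωB97M-V/def2-TZVP//B3LYP-D3(BJ)/def2-SVP in the gas phase that comes to 16.6 kcal/mol. For the saddle point the calculation gives a barrier in electronic energy with zero-point energy above the minimum at the reactant end of the path at ωB97M-V/def2-TZVP//B3LYP-D3(BJ)/def2-SVP in the gas phase that comes to 44.2 kcal/mol. The blind forecast of 38.0 kcal/mol for the barrier in electronic energy with zero-point energy above the minimum at the reactant end of the path at ωB97M-V/def2-TZVP//B3LYP-D3(BJ)/def2-SVP in the gas phase was 6.2 kcal/mol too low.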